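What could the forecaster see? It saw the drawn structures, the bonds that change, the level and the medium. It saw no computed number: no energy, no length, no bond order. The step as drawn is `[H]/[N:5]=[N:8]/[CH:1](C)[CH:6]=O>>C/[CH:1]=[N:8]/[NH:5][CH:6]=O`. In the reactant, C1 carries a hydrogen, a methyl group, the formyl carbon C6 and the nitrogen N8, and N8 is double-bonded to N5, which bears a hydrogen. In the product, the formyl group sits on N5 and C1 is double-bonded to N8. So C6-N5 forms and C1-C6 breaks, while C1-N8 rises to a double bond and N8-N5 drops to a single bond. C1, N8, N5 and C6 are the reacting atoms, and at the transition state they form a ring of four atoms.

What has to be decided from these structures? How hard the shift is, how long the two changing bonds are at the top of the climb, and what the transition state looks like. The forecaster reasoned that N5 would attack the formyl carbon within the molecule, with its lone pair going into the antibonding orbital of the carbonyl. The forecaster expected a strongly exothermic step, because the new nitrogen-carbonyl bond should be much stronger than the carbon-carbon bond given up. It reasoned that such a step should have a transition state resembling the reactant, with the breaking bond only modestly stretched and the forming bond still long. The forecaster also expected a real cost, because a four-membered cyclic arrangement would be awkward and the lone pair would have to swing toward C6. The forecaster concluded with a barrier, a length for each of C1-C6 and C6-N5, and an early transition state.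

Is there one barrier to ask about, or several? The transition state has a single imaginary frequency of 809i cm-1, and the path has a single stage. Along the path C6-N5 and C1-C6 change together.

Now the new bond, measured in ångström. The calculation places C6-N5 at 1.37 Å at the product end of the path and C6-N5 at 1.66 Å at the transition state. The forecast of 2.05 Å for C6-N5 was 0.39 Å too long.

And the bond that goes? The optimised structures have C1-C6 at 1.53 Å at the reactant end of the path and C1-C6 at 2.00 Å at the transition state. The forecast of 1.95 Å for C1-C6 was 0.05 Å too short, which counts as a hit.

Energies come next, and they need a convention: the level is ωB97M-V/def2-TZVP//B3LYP-D3(BJ)/def2-SVP in the gas phase and the energies are given in electronic energy, unless something else is named; a barrier is counted from the minimum at the reactant end of the path. How high is the climb, and does it depend on the functional? Keeping the structures of the saddle point and of the minima on both sides as B3LYP-D3(BJ)/def2-SVP gave them, the barrier in electronic energy above the minimum at the reactant end of the path in the gas phase is 50.7 kcal/mol at B3LYP-D3(BJ)/def2-SVP, 56.6 kcal/mol at M06-2X/def2-TZVP and 56.0 kcal/mol at ωB97M-V/def2-TZVP. The blind forecast of 33.0 kcal/mol for the barrier in electronic energy above the minimum at the reactant end of the path at ωB97M-V/def2-TZVP//B3LYP-D3(BJ)/def2-SVP in the gas phase was 23.0 kcal/mol too low.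

And what lies on the far side of the barrier? The step closes with a -19.7 kcal/mol reaction energy in electronic energy between the minima at the two ends of the path at ωB97M-V/def2-TZVP//B3LYP-D3(BJ)/def2-SVP in the gas phase.

Lengths leave open what the atoms and the bonding are doing, and a measure is needed: the bond orders are of Wiberg's kind, in the IAO basis and the charges are IAO charges, at B3LYP-D3(BJ)/def2-SVP. What do the atoms carry? Nitrogen N5 has -0.28 e on N5 at the reactant end of the path and -0.15 e on N5 at the transition state. The formyl carbon has 0.26 e on C6 at the reactant end of the path and 0.24 e on C6 at the transition state. The carbon it departs from has -0.05 e on C1 at the reactant end of the path and -0.12 e on C1 at the transition state.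

What of the four bonds of the ring? The two that form and break show C6-N5 with a bond order of 0.69 and C1-C6 with a bond order of 0.47. The other two show C1-N8 with a bond order of 1.23 and N8-N5 with a bond order of 1.60.

How is the motion across the top shared out? C6-N5 makes up 37% of the stretching of the two forming and breaking bonds in the imaginary mode, while C1-C6 makes up 63% of the stretching of the two forming and breaking bonds in the imaginary mode.

How far have the bonds come? C6-N5 has made 57% of its change in bond order at the transition state, and C1-C6 has made 52% of its change in bond order. On average the two forming and breaking bonds stand at 54% of their change in bond order. Concerning the look of the transition state, the blind forecast that the transition state would be early does not hold: the saddle point is central.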